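Which bonds have to be made and broken in `C[C:11](/[CH:6]=[CH:1]\[CH:2]=[C:4](\C=O)[CH:9]=[CH2:5])=[CH2:3]>>C/[C:11]1=[CH:6]/[CH:1]=[CH:2]\[C:4](C=O)=[CH:9]/[CH2:5][CH2:3]1`? Reading the labels, C5-C3 forms, and it joins the two methylene ends of the chain. No bond breaks outright. The double bonds shift along the chain instead: C11-C3 drops to a single bond, C1-C6 drops to a single bond, C4-C2 drops to a single bond and C5-C9 drops to a single bond, while C6-C11 rises to a double bond, C2-C1 rises to a double bond and C9-C4 rises to a double bond. The drawn product `C/[C:11]1=[CH:6]/[CH:1]=[CH:2]\[C:4](C=O)=[CH:9]/[CH2:5][CH2:3]1` has an eight-membered ring. What else sits near the reacting ends? The methyl group stands on C11, which is bonded to C3. The formyl group stands on C4, and C9 lies between C4 and C5. Do these two groups leave the two ends alike? Where on the path does the saddle point lie, how high is it, and where does the step end?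

The step drawn here, read from left to right, is an 8 pi electrocyclic ring closure of an octatetraene. The barrier is counted from the lowest conformer of the tetraene; the reactant end of the computed path is a coiled form of the chain that lies above that conformer, so a height counted from that end is smaller and is not the barrier of the reaction.

Is the located structure a genuine saddle point? The optimised structure has a single imaginary frequency of 253i cm-1. How close are the two ends there? The calculation places C5-C3 at 2.39 Å at the transition state, against C5-C3 at 1.53 Å at the product end of the path.

Distance is one measure and bond order is another. By bond order is meant the Wiberg bond order in the IAO basis, by charge the IAO charge, at B3LYP-D3(BJ)/def2-SVP. How far has the new bond come? C5-C3 has covered 21% of the way to its product bond order at the transition state, with a C5-C3 bond order of 0.26. And the chain beside it? Next to C3, the saddle point has a C11-C3 bond order of 1.55 and a C6-C11 bond order of 1.29. Next to C5, it has a C5-C9 bond order of 1.60 and a C9-C4 bond order of 1.26. The centre of the chain shows a C1-C6 bond order of 1.51, a C2-C1 bond order of 1.35 and a C4-C2 bond order of 1.43.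

Do the two ends differ in charge on the way to the saddle point? The path starts with C5 with a charge of -0.25 e at the reactant end of the path and C3 with a charge of -0.26 e. The saddle point itself has C5 with a charge of -0.25 e at the transition state and C3 with a charge of -0.24 e.

Where does this structure lie between reactant and product? The transition state is early.

How high is the barrier, and how much does the figure depend on the method? Unless something else is named, barriers are counted from the reactant at its lowest located minimum and given in electronic energy, in the gas phase, at ωB97M-V/def2-TZVP//B3LYP-D3(BJ)/def2-SVP. With the saddle point and the minima on both sides kept as optimised at B3LYP-D3(BJ)/def2-SVP, the barrier in electronic energy above the reactant at its lowest located minimum in the gas phase comes to 8.2 kcal/mol at B3LYP-D3(BJ)/def2-SVP, 8.9 kcal/mol at B3LYP-D3(BJ)/def2-TZVP, 9.9 kcal/mol at M06-2X/6-311+G(d,p), 7.8 kcal/mol at PBE0-D3(BJ)/def2-TZVP and 11.2 kcal/mol at ωB97M-V/def2-TZVP. Does a polar continuum alter the picture? Going from the gas phase to the SMD (solvation model based on density) continuum model of acetonitrile at B3LYP-D3(BJ)/def2-SVP, in electronic energy, moves the barrier, counted from the reactant at its lowest located minimum, by 0.1 kcal/mol: the two values count as about the same.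

Where does the step end? The ring closure finishes with a reaction energy of -21.8 kcal/mol at ωB97M-V/def2-TZVP//B3LYP-D3(BJ)/def2-SVP in the gas phase, in electronic energy, between the reactant and the product, each at its lowest located minimum.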